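`c1c(ccc(c1)-c1n[nH]c2[n:9]cc(-c3ccccc3N)cc21)OC.c1c(F)ccc(c1)[CH2:5][Br:8]`

A: The bonds at stake are N9-C5 and C5-Br8, in `c1c(ccc(c1)-c1n[nH]c2[n:9]cc(-c3ccccc3N)cc21)OC.c1c(F)ccc(c1)[CH2:5][Br:8]>>c1(ccc(F)cc1)[CH2:5][n+:9]1cc(cc2c(-c3ccc(OC)cc3)n[nH]c21)-c1ccccc1N.[Br-:8]`. N9-C5 forms and C5-Br8 breaks.

B: What do the structures show at those atoms?

A: In the substrate, N9 is a ring nitrogen bearing no hydrogen. In the fluorobenzyl bromide, C5 is the methylene carbon, bonded to the fluorophenyl ring and to Br8. In the product, N9 carries a formal positive charge and is bonded to C5, and Br8 stands apart as bromide.

B: The step is a substitution of halide by a pyridine-type ring nitrogen.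

A: Then what is open?

B: How high is the barrier of this step? And when somebody quotes "the barrier", which kind of energy is meant, and counted from where?

A: We fix one convention: barriers count from the isolated molecules, in gas-phase electronic energy, unless said otherwise. The neural network potential OrbMol v2 supplied both energies and geometries.

B: Then how high does the saddle point stand?

A: This step has a barrier that comes to 24.8 kcal/mol above the separate molecules, in electronic energy. One starting conformer underlies the barrier.

B: That is the bare electronic number. What about another kind of energy?

A: Take free energy, and the same saddle point carries a barrier that comes to 39.2 kcal/mol above the separated molecules, in free energy (298 K, 1 atm, low modes after Grimme). The barrier from the isolated molecules grows by 14.4 kcal/mol once free energy replaces electronic energy.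

B: What does the treatment of low modes mean there?

A: Each vibration's entropy lies between that of a harmonic oscillator and that of a free rotor, the softer vibrations sitting closer to the rotor, while zero-point energy and enthalpy stay harmonic.

B: With two partners, from where else can a barrier be counted?

A: The same saddle point also gives a barrier that comes to 31.0 kcal/mol above the partners' complex, in electronic energy. The electronic barrier is 6.2 kcal/mol higher from the complex of the two partners than from the isolated molecules. Free energy on that count gives a barrier that comes to 31.9 kcal/mol above the complex of the two partners, in free energy. The potential stands in for ωB97M-V/def2-TZVPD.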